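The azide `N#Cc1cccc([N:3]=[N+:1]=[N-:8])c1` is a chain of three nitrogens. N3 carries the aryl ring, which has a cyano group meta to it; N1 stands in the middle; N8 is the bare terminal atom. The alkene `CS(=O)(=O)[C:4](C)=[CH2:7]` has two different ends. C4 bears a methyl group and a methylsulfonyl group, while C7 is a bare methylene end.

Which bonds can form between these two molecules? Each end of the azide can meet each end of the alkene, and a ring of five atoms closes either way: N3, N1, N8 and the two alkene carbons. The fork has two branches. On the path named substituted carbon at terminal nitrogen, `N#Cc1cccc([N:3]=[N+:1]=[N-:8])c1.CS(=O)(=O)[C:4](C)=[CH2:7]>>CS(=O)(=O)[C@:4]1(C)[N:8]=[N:1][N:3](c2cccc(C#N)c2)[CH2:7]1`, N3-C7 and N8-C4 form. On the path named substituted carbon at substituted nitrogen, `N#Cc1cccc([N:3]=[N+:1]=[N-:8])c1.CS(=O)(=O)[C:4](C)=[CH2:7]>>CS(=O)(=O)[C@@:4]1(C)[N:3](c2cccc(C#N)c2)[N:1]=[N:8][CH2:7]1`, N3-C4 and N8-C7 form. In both products C4-C7 drops to a single bond, and so does N3-N1.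

What would one expect from the structures alone? The forecaster reasoned that the sulfonyl group would leave the alkene electron-poor and the azide the electron-rich partner. The forecaster argued that the filled orbital of the azide would have its largest lobe on N8 (a mistake, since in an azide that lobe is on the substituted nitrogen, N3) and that the empty orbital of the alkene would have its largest lobe on C7. On that mistaken premise about the azide, the overlap should pair N8 with C7 and force N3 onto C4. The forecaster thought that bringing the groups on C4 up to the aryl ring on N3 would cost something and narrow the margin. The forecaster expected that the path with N3 on C4 would have the lower barrier, and it guessed the size of the gap between the two barriers.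

The level is ωB97M-V/def2-TZVP//B3LYP-D3(BJ)/def2-SVP in the gas phase, the energies are given in electronic energy and a barrier is counted from the separated molecules, unless something else is named. Now the order of the two barriers. The blind forecast that the substituted carbon at substituted nitrogen path would have the lower barrier holds: the barrier in electronic energy above the separated molecules at ωB97M-V/def2-TZVP//B3LYP-D3(BJ)/def2-SVP in the gas phase on the substituted carbon at terminal nitrogen path, 18.5 kcal/mol, is higher than that on the substituted carbon at substituted nitrogen path, 17.4 kcal/mol. The blind forecast of 1.5 kcal/mol for the gap by which the substituted carbon at substituted nitrogen path would lie below the other, both barriers taken in electronic energy above the separated molecules at ωB97M-V/def2-TZVP//B3LYP-D3(BJ)/def2-SVP in the gas phase, came out 0.4 kcal/mol too large, which counts as a hit.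

What does this mean for the fork as a whole? The substituted carbon at substituted nitrogen path is favoured over the substituted carbon at terminal nitrogen path, of the paths computed. In the calculation, the barrier in electronic energy above the separated molecules at ωB97M-V/def2-TZVP//B3LYP-D3(BJ)/def2-SVP in the gas phase of the substituted carbon at terminal nitrogen path lies 1.1 kcal/mol above that of the substituted carbon at substituted nitrogen path.

Next, the saddle points themselves. By bond order is meant the Wiberg bond order in the IAO basis, by charge the IAO charge, at B3LYP-D3(BJ)/def2-SVP. How far along does each path stand there? The transition state is early in both paths. Path by path, the mean share of their change in bond order that the two forming bonds have made at the transition state of the substituted carbon at terminal nitrogen path, 33%, is smaller than that at the transition state of the substituted carbon at substituted nitrogen path, 39%.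

Do the two new bonds of each path grow evenly? The synchronicity at the transition state of the substituted carbon at terminal nitrogen path, 0.97, is larger than that at the transition state of the substituted carbon at substituted nitrogen path, 0.83. On the path that joins C4 to N8, at the transition state of the substituted carbon at terminal nitrogen path, N3-C7 and N8-C4 are about equally far along.

Where does charge sit on the two outer nitrogens of the azide? N3 and N8 take up the new bonds on both paths, each at a different carbon. The charge on N3 at the transition state of the substituted carbon at terminal nitrogen path, -0.16 e, is more positive than that at the transition state of the substituted carbon at substituted nitrogen path, -0.19 e. On the terminal atom, the charge on N8 at the transition state of the substituted carbon at terminal nitrogen path, -0.16 e, is more negative than that at the transition state of the substituted carbon at substituted nitrogen path, -0.13 e.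

The alkene carbons carry charge too. One path shows C7 with a charge of -0.23 e at the transition state of the substituted carbon at terminal nitrogen path and C4 with a charge of -0.21 e. The other shows C4 with a charge of -0.17 e at the transition state of the substituted carbon at substituted nitrogen path beside C7 with a charge of -0.28 e.

What do the two rings come to once closed? The reaction energy in electronic energy between the separate, relaxed molecules of the two sides at ωB97M-V/def2-TZVP//B3LYP-D3(BJ)/def2-SVP in the gas phase on the substituted carbon at substituted nitrogen path, -30.2 kcal/mol, is higher than that on the substituted carbon at terminal nitrogen path, -32.8 kcal/mol.

One further pair of barriers remains to be read. The barrier in electronic energy above the separated molecules at B3LYP-D3(BJ)/def2-SVP in the gas phase on the substituted carbon at substituted nitrogen path, 9.0 kcal/mol, is lower than that on the substituted carbon at terminal nitrogen path, 11.7 kcal/mol.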